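A: The step as drawn is `C1C[N:7](CC(OC)=O)[C@H]([C@@H]2N1CC(NC2=O)=O)C(=O)N.[CH3:4][Br:1]>>COC(=O)C[N@+:7]1([CH3:4])CCN2CC(=O)NC(=O)[C@@H]2[C@@H]1C(N)=O.[Br-:1]`. N7 is a ring nitrogen with three carbons on it: a methylene that carries the methyl ester, a ring methylene, and a ring carbon that bears the primary amide. That ring has six atoms and shares a bond with a second six-membered ring, which holds two carbonyl groups. C4 is a methyl carbon, with Br1 as its only other neighbour beside three hydrogens.

B: Which bonds have to change?

A: N7-C4 forms and C4-Br1 breaks. In the product N7 bears four carbons and a formal positive charge, and Br1 stands alone as bromide. What happens here is a displacement of halide from an alkyl halide by a tertiary amine.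

B: Do the ester and the amide change?

A: Both stand unchanged in the drawn product, and the two rings do too.

B: How long are N7-C4 and C4-Br1 at the saddle?

A: The optimised structure has N7-C4 at 1.90 Å and C4-Br1 at 2.52 Å at the transition state. Beside these stand C4-Br1 at 1.95 Å at the reactant end and N7-C4 at 1.51 Å at the product end.

B: One convention for what comes next: bond orders (Wiberg) and charges were taken from GFN2-xTB. How much bonding do N7-C4 and C4-Br1 carry at the transition state?

A: The saddle point has N7-C4 with a bond order of 0.41 at the saddle point, beside C4-Br1 with a bond order of 0.53.

B: Which partner gives up electrons there?

A: In the calculation, the substrate has given up charge at the saddle point, and the bromomethane has taken up charge at the saddle point.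

B: How high is the step?

A: On that question, gas-phase free energy (low modes treated after Grimme, 1 atm and 298 K) is meant, measured from the complex of the two partners, unless said otherwise. OrbMol v2 (a neural network potential) gave both geometries and energies. The calculation arrives at a barrier that comes to 37.5 kcal/mol. The path was traced from one initial conformer. The potential imitates ωB97M-V in def2-TZVPD.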